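`C[C:10]#[N+:4][CH-:8]/[C:1](C)=[C:3](/CC#N)[CH3:7]`

How does a hydrogen get from the methyl group on C3 over to the nitrile carbon C10 here, and how high is the barrier?

Good question, and the drawing answers part of it, so start there: `C[C:10]#[N+:4][CH-:8]/[C:1](C)=[C:3](/CC#N)[CH3:7]>>C/[CH:10]=[N:4]/[CH:8]=[C:1](/C)[C:3](CC#N)=[CH2:7]`. On the left, C10 carries a methyl group and a triple bond to N4, which bears the positive formal charge. N4 is joined to C8, the carbon with the negative formal charge and one hydrogen. C8 is bonded to C1, which carries a methyl group of its own and a double bond to C3. C3 bears two groups: a methylene carrying a cyano group, and the methyl carbon C7. H7 is one of the three hydrogens on C7.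

Now read the right-hand side. The former H7 stands on C10, so H7-C10 forms and H7-C7 breaks. C7 keeps two hydrogens and has become a methylene end on C3. C7-C3 rises to a double bond, C1-C8 rises to a double bond, C3-C1 drops to a single bond, and N4-C10 drops from a triple to a double bond. The formal charges are gone, and the cyano group looks the same on both sides.

The step drawn here, read from left to right, is a [1,6] shift of hydrogen from a methyl group, cis to the dipole on the far carbon of the vinyl group, to the nitrile carbon of a C-vinyl nitrile ylide, giving a 2-azatriene.

The structures name the bonds; the heights have to come from the calculation. The level is B3LYP-D3(BJ)/def2-SVP in the gas phase, the energies are given in electronic energy and a barrier is counted from the minimum at the reactant end of the path, unless something else is named. By bond order is meant the Wiberg bond order in the IAO basis. The path has a single stage.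

Look at H7, between C7 and C10, on the climb. At 25% of the stretch of the path in which the bonds change, the electronic energy at B3LYP-D3(BJ)/def2-SVP in the gas phase is 5.7 kcal/mol above the minimum at the reactant end of the path, with H7-C10 at 1.86 Å (bond order 0.10), H7-C7 at 1.13 Å (0.84).

Where does the transition state lie? The transition state comes at 54% of the stretch of the path in which the bonds change.

How high is that saddle point? The climb comes out as a barrier of 8.9 kcal/mol above the minimum at the reactant end of the path, in electronic energy at B3LYP-D3(BJ)/def2-SVP in the gas phase. Right beside it stands a barrier of 12.6 kcal/mol above the minimum at the reactant end of the path, in electronic energy at ωB97M-V/def2-TZVP//B3LYP-D3(BJ)/def2-SVP in the gas phase.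

How far have H7-C10 and H7-C7 come there, taken as a pair? Early or late is judged here by the bond orders: on average the two forming and breaking bonds have come 41% of their way at the transition state (early under 40%, late over 60%), which makes it central; the place on the way, in per cent of the stretch, is a second measure.

Turn once more to H7 and its two carbons, C10 and C7. At 77% of the stretch of the path in which the bonds change, the electronic energy at B3LYP-D3(BJ)/def2-SVP in the gas phase is 1.2 kcal/mol below the minimum at the reactant end of the path, with H7-C10 at 1.13 Å (bond order 0.80), H7-C7 at 1.75 Å (0.11).

The path goes on beyond the point at 77% of that stretch: the energy there is still 25.5 kcal/mol above the minimum at the product end of the path. For the whole step the calculation finds a -26.7 kcal/mol reaction energy between the minima at the two ends of the path, in electronic energy at B3LYP-D3(BJ)/def2-SVP in the gas phase.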